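`C[c:1]1o[c:7](C)[cH:4][cH:2]1.C/[N:3]=[CH:9]/C1CC1`

The ring in which the bonds change has six atoms at the saddle point: C1, C2, C4, C7, N3 and C9, in the step `C[c:1]1o[c:7](C)[cH:4][cH:2]1.C/[N:3]=[CH:9]/C1CC1>>C[C@@:1]12O[C@@:7](C)([CH:4]=[CH:2]1)[N:3](C)[C@H:9]2C1CC1`. The step drawn here, read from left to right, is a hetero-Diels-Alder reaction of a diene with a heterodienophile.

The diene `C[c:1]1[cH:2][cH:4][c:7](C)o1` brings the four carbons C1, C2, C4 and C7, with a methyl group on each of C1 and C7 and the ring oxygen linking those two. The partner `C/[N:3]=[CH:9]/C1CC1` brings N3, which carries a methyl group, and C9, which carries a cyclopropyl group, joined by a double bond. Reading across the arrow, C1-C9 is a new bond and C7-N3 is a new bond. C9-N3 drops to a single bond. C2-C4 rises to a double bond, while C1-C2 and C4-C7 each drop to a single bond. In the product the ring oxygen still bridges C1 and C7. The saddle point is the endo one, with cyclopropyl as the reference group. It and the minima on both sides were optimised at B3LYP-D3(BJ)/def2-SVP, and every other level named below is a single point on those structures.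

For anyone planning this reaction, two things are open. How high is the climb to that saddle point? And how far does the figure differ from level to level?

Unless something else is named, barriers are counted from the separated molecules and given in electronic energy, in the gas phase, at B3LYP-D3(BJ)/def2-SVP. The climb comes out as a 29.8 kcal/mol barrier at B3LYP-D3(BJ)/def2-SVP in the gas phase, in electronic energy, above the separated molecules. A single point on the same structures yields a 41.2 kcal/mol barrier at B3LYP/6-31G(d)//B3LYP-D3(BJ)/def2-SVP in the gas phase, in electronic energy, above the separated molecules. Another brings a 30.7 kcal/mol barrier at M06-2X/6-311+G(d,p)//B3LYP-D3(BJ)/def2-SVP in the gas phase, in electronic energy, above the separated molecules. The remaining one gives a 30.1 kcal/mol barrier at PBE0-D3(BJ)/def2-TZVP//B3LYP-D3(BJ)/def2-SVP in the gas phase, in electronic energy, above the separated molecules.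

Now the other end of the path: where does the product lie relative to the two starting molecules? The calculation has a 2.7 kcal/mol reaction energy at B3LYP-D3(BJ)/def2-SVP in the gas phase, in electronic energy, between the separate, relaxed molecules of the two sides. Next comes a 14.9 kcal/mol reaction energy at B3LYP/6-31G(d)//B3LYP-D3(BJ)/def2-SVP in the gas phase, in electronic energy, between the separate, relaxed molecules of the two sides. The third entry is a -1.4 kcal/mol reaction energy at M06-2X/6-311+G(d,p)//B3LYP-D3(BJ)/def2-SVP in the gas phase, in electronic energy, between the separate, relaxed molecules of the two sides. The fourth is a -0.7 kcal/mol reaction energy at PBE0-D3(BJ)/def2-TZVP//B3LYP-D3(BJ)/def2-SVP in the gas phase, in electronic energy, between the separate, relaxed molecules of the two sides.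

Back to the barrier, with each single point held against the level that gave the structures. Going from B3LYP-D3(BJ)/def2-SVP to B3LYP/6-31G(d)//B3LYP-D3(BJ)/def2-SVP, in electronic energy in the gas phase, raises the barrier, counted from the separated molecules, by 11.4 kcal/mol. For the next single point, going from B3LYP-D3(BJ)/def2-SVP to M06-2X/6-311+G(d,p)//B3LYP-D3(BJ)/def2-SVP, in electronic energy in the gas phase, moves the barrier, counted from the separated molecules, by 0.9 kcal/mol: the two values count as about the same. And for the remaining one, going from B3LYP-D3(BJ)/def2-SVP to PBE0-D3(BJ)/def2-TZVP//B3LYP-D3(BJ)/def2-SVP, in electronic energy in the gas phase, moves the barrier, counted from the separated molecules, by 0.3 kcal/mol: the two values count as about the same.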